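In the reaction `O=C(C(F)(F)F)[C:7](/[CH:1]=[CH:6]/COC[CH:5]=[CH2:8])=[CH2:4]>>O=C(C(F)(F)F)[C:7]1=[CH:1][C@H:6]2COC[C@H:5]2[CH2:8][CH2:4]1`, two bonds have to be made: C6-C5 forms and C4-C8 forms. As drawn, no bond has to be broken completely. The remaining changes are changes of bond order along the carbon chain: C7-C4 drops to a single bond, C6-C1 drops to a single bond, C5-C8 drops to a single bond, and C1-C7 rises to a double bond. The reactant shows where these changes lie. The ketone carbonyl carries a trifluoromethyl group on one side and C7 on the other. C7 bears the terminal methylene C4 through a double bond and is joined by a single bond to C1, and C1 is double-bonded to C6. C4, C7, C1 and C6 therefore make up a diene with the trifluoroacetyl group on C7. From C6 a tether runs through a methylene, the ether oxygen and a second methylene to C5, and C5 is double-bonded to the terminal methylene C8. C5 and C8 are the alkene partner, so the step is an intramolecular Diels-Alder cycloaddition. The new bond C6-C5 closes a five-membered ring of C6, the two methylene carbons, the oxygen and C5, which is a tetrahydrofuran. C4-C8 forms between the two terminal methylenes and closes the six-membered carbocycle of C4, C7, C1, C6, C5 and C8. The two rings share C6-C5. In the product, C6 and C5 each keep one hydrogen and are stereocentres, while C4 and C8 are ring methylenes. The ring double bond carries the trifluoroacetyl group at C7. The ether oxygen and the carbonyl group take part in no bond change. What remains open is the height of the saddle point that links these structures.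

Each number in a solvent rests on single points at the gas-phase geometries, in electronic energy at B3LYP-D3(BJ)/def2-SVP, and is set against the gas phase; the barrier is counted from the minimum at the reactant end of the path; up to 0.5 kcal/mol counts as about the same. The calculation finds a barrier of 13.0 kcal/mol in the gas phase. In acetonitrile the conductor-like model lowers the barrier by 1.2 kcal/mol and SMD lowers it by 1.3 kcal/mol. In toluene the conductor-like model lowers the barrier by 0.6 kcal/mol and SMD lowers it by 0.6 kcal/mol. Of the two solvents in the conductor-like model, acetonitrile gives the lower barrier, by 0.6 kcal/mol. By charge is meant the IAO charge. The labelled atoms are the diene carbons C4, C7, C1 and C6 and the alkene carbons C5 and C8; at them C6-C5 forms, C4-C8 forms, C1-C7 rises to a double bond, and C6-C1, C7-C4 and C5-C8 each drop to a single bond. Signs aside, the labelled atoms bear about as much charge at the transition state as at the reactant end of the path. Of every 100 steps computed alike whose labelled atoms bear about as much charge, signs aside, at the transition state, acetonitrile in the conductor-like model lowers the barrier in 46, leaves it about the same in 36 and raises it in 18: this step is one of the 46 with the lower barrier; in SMD acetonitrile lowers this step's barrier.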